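`C[C:1]#[N+:5][S-:3].C1CC[C:2](=[O:6])C1`

A methyl group sits on C1 of acetonitrile sulfide, and C1 is joined by a triple bond to N5, which carries S3 as its other neighbour. In the partner, cyclopentanone, the carbonyl carbon C2 stands between two ring methylene groups and holds O6 by a double bond. The reaction as drawn is `C[C:1]#[N+:5][S-:3].C1CC[C:2](=[O:6])C1>>C[C:1]1=[N:5][S:3][C:2]2(CCCC2)[O:6]1`. As drawn, from left to right, this step is a 1,3-dipolar cycloaddition of a nitrile sulfide to a carbonyl group.

The nitrile sulfide is a neutral molecule drawn with separated formal charges: positive on N5 and negative on S3. Its chain of three heavy atoms has C1 and S3 as its ends, with N5 in the middle. N5 takes up no new bond in this step. The ketone brings the two atoms of its carbonyl group, and its ring has five members: C2 and four methylene groups. O6 carries no substituent in the ketone, while C2 carries two ring carbons besides O6. As drawn, the ends of the chain pair with the carbonyl atoms crosswise: C1 meets O6, and S3 meets C2. Two bonds form, C1-O6 and S3-C2, and none breaks. C1-N5 drops to a double bond, and O6-C2 drops to a single bond. The formal charges are gone from the drawn product. What is new there is a second five-membered ring, made of carbon, nitrogen, sulfur, carbon and oxygen, and it shares C2 with the carbocycle as a spiro centre. C2 now bears both S3 and O6, and C1 bears its methyl group and O6.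

Both barriers are electronic energies in the gas phase, counted from the separated molecules, on geometries from B3LYP-D3(BJ)/def2-SVP. Between M06-2X/def2-TZVP and ωB97M-V/def2-TZVP this step's barrier moves by -2.2 kcal/mol: from 9.4 kcal/mol to 7.2 kcal/mol. In its class, 42 steps computed alike, the same change comes to -1.9 kcal/mol in the median and to between -2.5 kcal/mol and -1.4 kcal/mol in eight of ten: this step lies inside that span. Add the class's median to a barrier at M06-2X/def2-TZVP: in eight of ten or more of these steps the sum lay within 0.6 kcal/mol of the barrier at ωB97M-V/def2-TZVP; on a next step of the class allow for as much. This step's own sum, 7.5 kcal/mol, misses its barrier at ωB97M-V/def2-TZVP by 0.3 kcal/mol: within the allowance; with nothing added the two barriers lie 2.2 kcal/mol apart; this step is itself among the 42 steps counted.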